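The question: what barrier does this step have in each of two kinds of calculation on one set of geometries, how does the difference between them stand within the step's class, and what allowance belongs to a next step of that class? In `C[CH:6](N)[NH:9][CH:3](C)[CH2:2]C>>C[C-:6](N)/[NH+:9]=[CH:3]/C.C[CH3:2]`, the reactant's C6 carries a methyl group, an amino group, the hydrogen H6 and the nitrogen N9. N9 is a secondary amine nitrogen with one hydrogen of its own, and it links C6 to C3. C3 carries a methyl group, one hydrogen and the methylene carbon C2, and C2 carries a methyl group; C3 and C2 thus belong to a four-carbon chain on N9, branched at C3. The reactant `C[CH2:2][CH:3](C)[NH:9][CH:6](C)N` is one neutral open-chain molecule, with no ring and no multiple bond as drawn. A class means here the same pattern of bonds that form, break or change their order, between the same elements; its members are steps of two public data sets, computed anew. Two molecules come out of this one reactant. H6 passes from C6 to C2, two carbon atoms that are linked through N9 and C3 in the reactant: the C6-H6 bond breaks and the new bond C2-H6 forms. The C3-C2 bond breaks in the same step, and C2 with its methyl group departs as ethane, `C[CH3:2]`, with the former H6 as the third hydrogen on C2. At the saddle point C2, H6, C6, N9 and C3 form a ring of five atoms. The other product is `C[C-:6](N)/[NH+:9]=[CH:3]/C`. In it C3-N9 rises to a double bond, N9 bears a formal positive charge and keeps its hydrogen, and C6 bears a formal negative charge beside its methyl and amino groups. C6-N9 is drawn single on both sides of the reaction. On geometries from B3LYP-D3(BJ)/def2-SVP throughout: electronic energies in the gas phase, with barriers from the minimum at the reactant end of the path. -0.2 kcal/mol: by so much this step's barrier moves from B3LYP/def2-SVP, 74.7 kcal/mol, to B3LYP-D3(BJ)/def2-SVP, 74.5 kcal/mol. That move has a median of -0.2 kcal/mol in its class (48 steps computed alike) and runs from -0.7 kcal/mol to +0.2 kcal/mol in eight of ten: this step lies inside that span. Between B3LYP/def2-SVP and B3LYP-D3(BJ)/def2-SVP the class's median move is small, -0.2 kcal/mol: on a next step of this class computed alike it is the allowance that counts: 0.5 kcal/mol around the barrier at B3LYP/def2-SVP with the median added, as in eight of ten or more of these steps. For this step too the sum came within the allowance: 74.5 kcal/mol, 0.0 kcal/mol from its barrier at B3LYP-D3(BJ)/def2-SVP; with nothing added the two barriers lie 0.2 kcal/mol apart; this step is itself among the 48 steps counted. For steps of this kind the more reliable ωB97M-V/def2-TZVP puts the barrier about 8 kcal/mol higher than B3LYP-D3(BJ)/def2-SVP does, which would make it about 82 kcal/mol for this step.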